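How high is the barrier of this step, and from where should we count it?

Start with the drawing: `Cl[C:3]([CH:1]=[C:8]=[O:7])=[O:2].C[Si](C)(C)[C:6]#[CH:10]>>C[Si](C)(C)[c:6]1[o:2][c:3](Cl)[cH:1][c:8](=[O:7])[cH:10]1`. C3 carries the chlorine and the doubly bonded oxygen O2, and it is also bonded to C1, which bears one hydrogen. C1 is doubly bonded to the ketene carbon C8, and C8 is doubly bonded to O7. In the other molecule, C6 carries the trimethylsilyl group and is triply bonded to C10, which bears a hydrogen. The new bonds are O2-C6 and C8-C10. The ring of the drawn product holds six atoms. The step drawn here, read from left to right, is a [4+2] cycloaddition of an alpha-oxoketene with an alkyne to a 4H-pyran-4-one.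

What would one expect from these structures alone? The forecaster reasoned that C8 should be strongly electrophilic. It reasoned that the chlorine on C3 should make the four-atom unit more reactive toward a neutral alkyne. The forecaster argued that an alkyne should still be a poor partner. It also expected the bond to O2 to form late. Those two drawbacks should keep the barrier from being very low. The forecaster reasoned that two sigma bonds made from pi bonds should make the step strongly exothermic. It also expected the loss of the cumulene and the delocalised ring to add further stabilisation.

Now for the numbers, with one convention fixed first: barriers are counted from the separated molecules; unless something else is named they are given in electronic energy, in the gas phase, at ωB97M-V/def2-TZVP//B3LYP-D3(BJ)/def2-SVP. The calculation gives a barrier of 20.4 kcal/mol in electronic energy above the separated molecules at ωB97M-V/def2-TZVP//B3LYP-D3(BJ)/def2-SVP in the gas phase. The blind forecast of 19.0 kcal/mol for the barrier in electronic energy above the separated molecules at ωB97M-V/def2-TZVP//B3LYP-D3(BJ)/def2-SVP in the gas phase lies 1.4 kcal/mol under the calculated value and counts as a hit.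

Next, the starting point. The two partners can form a complex at the reactant end of the path, and that minimum is a zero of its own. From that complex the climb to the saddle point is a barrier of 24.7 kcal/mol in electronic energy above the complex of the two partners at ωB97M-V/def2-TZVP//B3LYP-D3(BJ)/def2-SVP in the gas phase. The two zeros can also be set side by side directly. Counted from the complex of the two partners the barrier in electronic energy at B3LYP-D3(BJ)/def2-SVP in the gas phase is 6.4 kcal/mol higher than counted from the separated molecules. Keep basis-set superposition in mind: with a double-zeta basis, partners that sit close use each other's basis functions, so the complex and the saddle point both come out a few kcal/mol too low relative to the separated molecules.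

Then there is the method, with the geometries left untouched. With the saddle point and the minima on both sides kept as optimised at B3LYP-D3(BJ)/def2-SVP, the barrier in electronic energy above the separated molecules in the gas phase comes to 11.7 kcal/mol at B3LYP-D3(BJ)/def2-SVP, 16.1 kcal/mol at B3LYP/6-31G(d), 15.8 kcal/mol at M06-2X/6-31G(d), 20.9 kcal/mol at M06-2X/def2-TZVP and 20.4 kcal/mol at ωB97M-V/def2-TZVP. Each shift can also be read on its own, from the same starting point. Going from B3LYP-D3(BJ)/def2-SVP to B3LYP/6-31G(d)//B3LYP-D3(BJ)/def2-SVP, in electronic energy in the gas phase, raises the barrier, counted from the separated molecules, by 4.4 kcal/mol. Likewise, going from B3LYP-D3(BJ)/def2-SVP to M06-2X/6-31G(d)//B3LYP-D3(BJ)/def2-SVP, in electronic energy in the gas phase, raises the barrier, counted from the separated molecules, by 4.1 kcal/mol. Finally, going from B3LYP-D3(BJ)/def2-SVP to M06-2X/def2-TZVP//B3LYP-D3(BJ)/def2-SVP, in electronic energy in the gas phase, raises the barrier, counted from the separated molecules, by 9.2 kcal/mol.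

That leaves the question of where the step leads. The calculation reports a reaction energy in electronic energy between the separate, relaxed molecules of the two sides at ωB97M-V/def2-TZVP//B3LYP-D3(BJ)/def2-SVP in the gas phase that comes to -39.3 kcal/mol. The blind forecast of -48.0 kcal/mol for the reaction energy in electronic energy between the separate, relaxed molecules of the two sides at ωB97M-V/def2-TZVP//B3LYP-D3(BJ)/def2-SVP in the gas phase lies 8.7 kcal/mol under the calculated value. The path itself has a reaction energy in electronic energy between the minima at the two ends of the path at ωB97M-V/def2-TZVP//B3LYP-D3(BJ)/def2-SVP in the gas phase that comes to -35.0 kcal/mol. Beside it stands a reaction energy in electronic energy between the minima at the two ends of the path at B3LYP-D3(BJ)/def2-SVP in the gas phase that comes to -38.2 kcal/mol.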